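The cyanomethyl member: `C[C:7]#[N+:1][S-:3].C[C:8](C)=[CH:4]CC#N>>C[C:7]1=[N:1][S:3][C:8](C)(C)[C@@H:4]1CC#N`

The 2-furyl member: `C[C:7]#[N+:1][S-:3].C[C:8](C)=[CH:4]c1ccco1>>C[C:7]1=[N:1][S:3][C:8](C)(C)[C@H:4]1c1ccco1`

One class holds both reactions shown: taken from left to right as drawn, either one is a 1,3-dipolar cycloaddition of a nitrile sulfide to an alkene.

One group is exchanged between the structures: C4 bears a cyanomethyl group in the cyanomethyl member and a 2-furyl ring in the 2-furyl member. On the left-hand side of each reaction stand two molecules: the nitrile sulfide, a chain of C7, N1 and S3 with a positive formal charge on N1 and a negative one on S3, and an alkene with a C4-C8 double bond, whose C8 end bears two methyl groups. On the right-hand side stands one molecule, a five-membered ring of C7, N1, S3, C8 and C4, with no formal charges. The right-hand side has two bonds that the left-hand side lacks: C7-C4 and S3-C8. No atom pair is parted, but C4-C8 drops to a single bond, and C7-N1, a triple bond on the left-hand side, is a double bond in the ring. The changed group stands directly on C4, an atom whose bonds change: in the alkene on a doubly bonded carbon, in the product on a ring carbon bonded to C7 and C8. In the cyanomethyl member a methylene carbon joins C4 and carries the cyano group; in the 2-furyl member a ring carbon beside the furan oxygen joins C4.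

For both members the reaction energy is taken between the separate, relaxed molecules of the two sides, right-hand side less left-hand side; structures are not part of the comparison: reactants and products are those optimised at B3LYP-D3(BJ)/def2-SVP for both levels; two reaction energies within 1.0 kcal/mol of each other are too close to call; otherwise the more negative one is named as the lower; neither the kind of energy nor the medium changes: each number is an electronic reaction energy in the gas phase.

At B3LYP-D3(BJ)/def2-SVP the cyanomethyl member shows a reaction energy of -42.1 kcal/mol, the 2-furyl member one of -38.7 kcal/mol; the difference comes to 3.4 kcal/mol, and the lower value belongs to the cyanomethyl member.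

The reaction energies at ωB97M-V/def2-TZVP are -48.9 kcal/mol (the cyanomethyl member) and -48.0 kcal/mol (the 2-furyl member): too close to call, the difference being 0.9 kcal/mol.

Run the 2-furyl member's reaction forwards and the cyanomethyl member's backwards, on paper: the energy of that exchange is the 2-furyl member's reaction energy less the cyanomethyl member's.

Between B3LYP-D3(BJ)/def2-SVP and ωB97M-V/def2-TZVP the shifts in reaction energy are -6.8 kcal/mol for the cyanomethyl member, -9.3 kcal/mol for the 2-furyl member; the difference was +3.4 kcal/mol and becomes +0.9 kcal/mol: a change of 2.5 kcal/mol.

For 1,131 pairs from 621 reactions of the class, one reaction energy shifts by 7.4 kcal/mol and a pair's difference by 0.5 kcal/mol (median sizes); in eight pairs out of ten the difference changes by 1.1 kcal/mol at most; 879 pairs can be ranked at B3LYP-D3(BJ)/def2-SVP, and at ωB97M-V/def2-TZVP the ranking is unchanged in 798, reversed in none and lost, as too close, in 81; this pair is part of that count.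

In the case of one more pair from this class, take the difference at ωB97M-V/def2-TZVP to be its value at B3LYP-D3(BJ)/def2-SVP: within 1.1 kcal/mol of that value eight times out of ten; the lower member stays the lower in 798 of 879 pairs that can be ranked; one reaction energy alone shifts by 7.4 kcal/mol in the median, at least double the 0.5 kcal/mol of a difference; what is measured is the change of level, not the error of either level.

This pair: a change of 2.5 kcal/mol in the difference, outside the 1.1 kcal/mol that covers eight pairs in ten; the cyanomethyl member lies lower at B3LYP-D3(BJ)/def2-SVP, while at ωB97M-V/def2-TZVP no lower member can be named.

How often such an estimate holds was counted on some computed cases of the class; for further cases it may hold less often.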